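`C[c:9]1[n:11][n:7][cH:8][n:2][n:10]1.C[Si](C)(C)[C:5]#[CH:1]>>C[Si](C)(C)[C:5]1=[CH:1][C@@H:8]2[N:7]=[N:11][C@@:9]1(C)[N:10]=[N:2]2`

`C[c:9]1[n:11][n:7][cH:8][n:2][n:10]1.[CH:5]#[CH:1]>>C[C@@:9]12[N:11]=[N:7][C@@H:8]([N:2]=[N:10]1)[CH:1]=[CH:5]2`

As drawn, from left to right, either reaction is a Diels-Alder reaction of an azine with an alkyne.

Both reactions share one azine, a six-membered tetrazine ring of four nitrogen atoms and two carbon atoms, in the ring order C9, N11, N7, C8, N2, N10. C9 carries a methyl group and C8 a hydrogen atom, and these two carbons stand opposite each other across the ring. The partner in each reaction is an alkyne with the triple bond C5-C1, and C1 carries a hydrogen atom. Two bonds form, C9-C5 and C8-C1, and no bond breaks as drawn. In the azine ring, C9-N10, N2-C8, C9-N11 and N7-C8 drop to single bonds, while N10-N2 and N11-N7 rise to double bonds. C5-C1 drops to a double bond. The one group that is changed stands on C5: a trimethylsilyl group in the trimethylsilyl member, a hydrogen atom in the hydrogen member. C5 is itself a reacting atom, one end of the new bond C9-C5. Each product is a bicyclic molecule with C8 and C9 as bridgeheads, joined by three two-atom bridges: N11-N7, N10-N2 and C5-C1. The methyl group stays on C9.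

A gap is called only where it is larger than 1.0 kcal/mol; a barrier means, for both members, the height above the separated molecules; electronic energy and the gas phase apply to every barrier here; each structure is the one optimised at B3LYP-D3(BJ)/def2-SVP, whatever the level of its energy. At B3LYP-D3(BJ)/def2-SVP one finds a barrier of 14.6 kcal/mol for the trimethylsilyl member and of 14.2 kcal/mol for the hydrogen member; with 0.4 kcal/mol between the two, the barriers are too close to call. The trimethylsilyl member's barrier stands at 19.5 kcal/mol and the hydrogen member's at 17.9 kcal/mol at ωB97M-V/def2-TZVP, a gap of 1.6 kcal/mol with the hydrogen member as the lower. Between B3LYP-D3(BJ)/def2-SVP and ωB97M-V/def2-TZVP the two barriers move by +4.9 kcal/mol (the trimethylsilyl member) and +3.7 kcal/mol (the hydrogen member); taken as the hydrogen member's barrier less the trimethylsilyl member's, the gap is -0.4 kcal/mol at B3LYP-D3(BJ)/def2-SVP and -1.6 kcal/mol at ωB97M-V/def2-TZVP, a move of 1.2 kcal/mol. Over 100 counted pairs, made of 84 reactions of this class, 4.1 kcal/mol is the median size of a barrier's move and 0.5 kcal/mol that of a gap's; eight of ten gaps move by 1.2 kcal/mol or less; where the gap is called at B3LYP-D3(BJ)/def2-SVP, in 46 pairs, the order holds at ωB97M-V/def2-TZVP in 39, turns in none and is too close to call in 7; this pair is among those counted. Turning to a further pair of the class, the gap at B3LYP-D3(BJ)/def2-SVP carries over to ωB97M-V/def2-TZVP as it is, within 1.2 kcal/mol in eight cases of ten; a single barrier is another matter: its median move, 4.1 kcal/mol, is at least twice the gap's, 0.5 kcal/mol; none of these numbers says how accurate either level is. This pair's own move of the gap, 1.2 kcal/mol, lies within the 1.2 kcal/mol that covers eight cases of ten; and an order that cannot be called at B3LYP-D3(BJ)/def2-SVP is called at ωB97M-V/def2-TZVP: the lower barrier is the hydrogen member's.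

How often such an estimate holds was counted on some computed cases of the class; for further cases it may hold less often.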